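The bonds to make and break can be read off `C#[C:8]/[C:9](=[CH:5]/C)[NH2:3]>>C#[C:8][CH:5](C)[C-:9]=[NH2+:3]`: C5-C8 forms and C9-C8 breaks. The steps classed with this one are steps that start from one molecule, taken from a public data set and computed anew; they share one pattern of bonds with it: a carbon-carbon bond forms, a carbon-carbon bond breaks, a carbon-nitrogen single bond becomes a double bond and a carbon-carbon double bond becomes a single bond. The sorting looks at the changing bonds and at which of them share an atom, at nothing beyond in the molecule; the members hold up to 10 non-hydrogen atoms. The starting molecule is a small open chain of five carbons with one nitrogen, and it carries no formal charge. C9 is the busy centre of it: this carbon holds the amino group through N3, the alkyne unit through C8, and a double bond to C5. C5 carries a methyl group and one hydrogen. C8 is the inner carbon of the alkyne, and the outer alkyne carbon ends the chain with its hydrogen. N3 carries two hydrogens. In this step the alkyne unit changes its place of attachment, from C9 to the neighbouring C5. In the same step C9-N3 rises to a double bond and C9-C5 drops to a single bond. At the saddle point three of the four labelled atoms form a ring, and the other labelled atom lies outside it. What is new in the product is a saturated C5 that bears the alkyne unit through C8, and a C9 with two neighbours and a formal negative charge, double-bonded to N3, which bears a formal positive charge. Both barriers count from the minimum at the reactant end of the path, at B3LYP-D3(BJ)/def2-SVP in the gas phase, with geometries and harmonic frequencies of that level; in this class one molecule passes through the saddle point. The energy that vibrations keep at absolute zero, the zero-point energy, differs between starting point and saddle point: that difference is added to the electronic barrier. A correction of -2.1 kcal/mol leads from this step's barrier of 65.1 kcal/mol in electronic energy to 63.0 kcal/mol with zero-point energy. In the 110 steps counted for this class the median correction is -2.0 kcal/mol, four in five from -2.6 kcal/mol to -1.6 kcal/mol; this step's correction lies inside that range. To estimate a further step of this class, take 2.0 kcal/mol off its electronic barrier and expect to be within 0.6 kcal/mol, as for at least four in five counted steps. The rule's answer for this step is 63.1 kcal/mol, the calculated barrier 63.0 kcal/mol; they part by 0.1 kcal/mol: inside the margin.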